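`CC(C)(C)[C:7]1=[C:2](C)[CH2:9]S[CH2:3]1>>CC(C)(C)[c:7]1[c:2](C)[cH:9]s[cH:3]1.[H][H]`

`C[C:2]1=[C:7](c2cccc(C#N)c2)[CH2:3]S[CH2:9]1>>C[c:2]1[c:7](-c2cccc(C#N)c2)[cH:3]s[cH:9]1.[H][H]`

As drawn, from left to right, either reaction is a loss of dihydrogen from a five-membered ring (a 1,4-elimination across the ring).

The single change between the two structures is the group on C7: the tert-butyl member carries a tert-butyl group there, and the 3-cyanophenyl member carries a benzene ring joined to C7 through one ring carbon, with a cyano group at the meta position of that ring. Each reactant is a dihydrothiophene, with a ring of four carbon atoms and one sulfur atom. C7 and C2 are joined by the ring's double bond, and C2 bears a methyl group. C3 is bonded to C7, C9 is bonded to C2, and the sulfur atom links the two methylene carbons C3 and C9. In both reactions H3-H9 forms, while H3-C3 and C9-H9 break, so each methylene carbon gives up one hydrogen atom. C3-C7 and C2-C9 gain double-bond character, and C7-C2 drops to a single bond in the Kekulé form of the product ring. The changed group stands next to a reacting carbon: C7 is directly bonded to C3, which gives up H3. The products of each reaction are dihydrogen and a thiophene with the methyl group on C2 and the changed group on C7.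

The geometries come from B3LYP-D3(BJ)/def2-SVP for both levels; the barriers are given in electronic energy, in the gas phase; a gap is called only where it is larger than 1.0 kcal/mol; the two barriers have the same kind of zero: the reactant at its lowest located minimum.

The tert-butyl member's barrier stands at 62.5 kcal/mol and the 3-cyanophenyl member's at 63.7 kcal/mol at M06-2X/def2-TZVP, a gap of 1.2 kcal/mol with the tert-butyl member as the lower.

At ωB97M-V/def2-TZVP, the tert-butyl member has a barrier of 61.4 kcal/mol and the 3-cyanophenyl member one of 62.8 kcal/mol; the tert-butyl member's is the lower by 1.4 kcal/mol.

Between M06-2X/def2-TZVP and ωB97M-V/def2-TZVP the two barriers move by -1.1 kcal/mol (the tert-butyl member) and -0.9 kcal/mol (the 3-cyanophenyl member); the 3-cyanophenyl member's barrier less the tert-butyl member's makes a gap of +1.2 kcal/mol before the change and of +1.4 kcal/mol after, a move of 0.2 kcal/mol.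

Taking the counted pairs of the class together, 245 pairs of 213 reactions, the same change of level moves a barrier by 1.1 kcal/mol in the median and a pair's gap by 0.1 kcal/mol, sizes without sign; eight of ten gaps move by 0.2 kcal/mol or less; the order that is called at M06-2X/def2-TZVP, in 90 pairs, stands at ωB97M-V/def2-TZVP in 78, is turned round in none and is too close to call in 12; the count takes in this pair too.

As for a further pair of this class, the gap at ωB97M-V/def2-TZVP is usually found within 0.2 kcal/mol of the gap at M06-2X/def2-TZVP; a barrier by itself moves by 1.1 kcal/mol in the median, at least twice as far as a gap (0.1 kcal/mol); none of these numbers says how accurate either level is.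

The gap of this pair moves by 0.2 kcal/mol, which lies within the 0.2 kcal/mol that covers eight cases of ten; the tert-butyl member has the lower barrier at M06-2X/def2-TZVP and at ωB97M-V/def2-TZVP alike: the order holds.

How often such an estimate holds was counted on some computed cases of the class; for further cases it may hold less often.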